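Swap the methoxymethyl group on a thioaldehyde for a cyclopropyl group, and what happens to its barrier for adding across a diene? The methoxymethyl member runs as `N#C[C:5]([CH:9]=[CH2:1])=[CH2:3].COC[CH:6]=[S:7]>>COC[C@H:6]1[CH2:1][CH:9]=[C:5](C#N)[CH2:3][S:7]1`. The cyclopropyl member takes the same diene, `[CH2:1]=[CH:9][C:5](=[CH2:3])C#N`, with `[S:7]=[CH:6]C1CC1` as its partner, and gives `N#C[C:5]1=[CH:9][CH2:1][C@@H:6](C2CC2)[S:7][CH2:3]1`. Two bonds form, C1-C6 and C3-S7, and a six-membered ring closes.

What differs is the group on C6. C6 is an atom that gains a bond, C1-C6, and it also holds S7, the atom that gains C3-S7. Each group hangs directly on that reacting carbon. Does the barrier change with the swap? Does the new bond at C6 come along differently from the new bond at S7? Where does each step end?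

Unless the sentence names something else, read every energy as electronic energy at ωB97M-V/def2-TZVP on geometries from B3LYP-D3(BJ)/def2-SVP in the gas phase and every barrier as measured from the separated molecules. For the barrier itself, going from the methoxymethyl member to the cyclopropyl member raises the barrier in electronic energy above the separated molecules at ωB97M-V/def2-TZVP//B3LYP-D3(BJ)/def2-SVP in the gas phase by 4.1 kcal/mol, from 6.4 kcal/mol to 10.5 kcal/mol.

Now the two saddle points. The methoxymethyl member passes through an endo transition state with a ring of six reacting atoms. The cyclopropyl member shows an endo transition state with a ring of six reacting atoms. By bond order is meant the Wiberg bond order in the IAO basis, by charge the IAO charge, at B3LYP-D3(BJ)/def2-SVP.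

Start with C1-C6, the bond at the carbon that carries the changed group, and hold it against C3-S7. Which of the two has come further in each member? At the transition state of the methoxymethyl member, C3-S7 and C1-C6 are about equally far along, and at the transition state of the cyclopropyl member, C3-S7 and C1-C6 are about equally far along. How far have the pair of them come? The two forming bonds have made 29% of their change in bond order on average at the transition state of the methoxymethyl member, and the two forming bonds have made 34% of their change in bond order on average at the transition state of the cyclopropyl member. Placed on the path, the transition state is early in both members.

Look then at the reacting atoms C1, C3, C6 and S7: the two members are about the same in the charge on C1, the charge on C3, the charge on C6, the charge on S7 and the synchronicity, all at the transition state.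

Where each step ends can be read from the drawn products: C9-C5 rises to a double bond, while C1-C9, C5-C3 and C6-S7 each drop to a single bond. As for the energy of that change, the reaction energy in electronic energy between the separate, relaxed molecules of the two sides at ωB97M-V/def2-TZVP//B3LYP-D3(BJ)/def2-SVP in the gas phase for the methoxymethyl member, -47.4 kcal/mol, is lower than that for the cyclopropyl member, -42.0 kcal/mol.

To close on the barriers, the barrier in electronic energy above the separated molecules at B3LYP-D3(BJ)/def2-SVP in the gas phase for the methoxymethyl member, 0.0 kcal/mol, is lower than that for the cyclopropyl member, 4.4 kcal/mol.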